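The reaction as drawn, `[F:8][C:5][F:4].Fc1cccc([C:9]#[C:1]C(F)(F)F)c1>>Fc1cccc([C:9]2=[C:1](C(F)(F)F)[C@@:5]2([F:8])[F:4])c1`, has two fluorines, F8 and F4, on C5, a trifluoromethyl group on C1 and a phenyl ring on C9. The step drawn here, read from left to right, is an addition of a singlet carbene to an alkyne (a cyclopropene forms).

What are the two molecules on the left? One is difluorocarbene, a lone carbon C5 with bonds to F8 and F4 and to nothing else. The other is an alkyne whose triple bond joins C9 and C1. Its phenyl ring carries one fluorine of its own, meta to the ring carbon that is bonded to C9.

What stands on the right? One molecule holds all the atoms of both partners. It contains a three-membered ring made of carbon atoms alone. The atoms of that ring are C5, C9 and C1, and none of them bears hydrogen.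

Which bonds are new? C5-C9 forms and C5-C1 forms, and both new bonds start from the same carbon.

Which bonds are gone? No pair of atoms bonded on the left stands apart on the right. C9-C1 is a triple bond on the left and a double bond on the right, and that one bond between the two carbons is all that the drawing removes.

How many neighbours does each reacting atom have? C5 has two on the left and four on the right: F8, F4, C9 and C1. C9 and C1 each have two on the left and three on the right.

All energies are electronic energies in the gas phase; the geometries come from B3LYP-D3(BJ)/def2-SVP and stay the same at both levels; each reaction energy is taken between the separate, relaxed molecules of the two sides.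

This step's reaction energy reads -54.6 kcal/mol at B3LYP/def2-SVP and -58.5 kcal/mol at B3LYP-D3(BJ)/def2-SVP; the shift is -3.9 kcal/mol.

Over 239 counted steps of this class, the median shift is -4.7 kcal/mol and eight of ten fall between -7.8 kcal/mol and -3.3 kcal/mol; this step, one of those counted, lies inside that span.

With a further step of this class in hand, its reaction energy at B3LYP/def2-SVP less 4.7 kcal/mol stands for the one at B3LYP-D3(BJ)/def2-SVP, allowing 3.1 kcal/mol, as far as that span reaches from the median; the margin is on the shift between the two levels alone, not on how accurate either level is.

This step by the rule: -54.6 kcal/mol less 4.7 kcal/mol comes to -59.3 kcal/mol, where B3LYP-D3(BJ)/def2-SVP gives -58.5 kcal/mol, a gap of 0.8 kcal/mol, inside the margin. With the geometries unchanged, a better level, ωB97M-V/def2-TZVP, gives this step a reaction energy of -51.9 kcal/mol.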